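What can be read off the drawings before any energy is asked for? In the dipole `CC(=O)[C:1]#[N+:6][O-:2]` an acetyl group sits on C1, which is joined to N6, and N6 carries O2 with its formal negative charge. In the alkene `[CH2:5]=[CH:7]C(OC)OC` the carbon C7 bears a dimethoxymethyl group, while C5 is an unsubstituted methylene end. Two bonds form, C1-C7 and O2-C5, so a ring closes around these atoms and N6. The whole step is `CC(=O)[C:1]#[N+:6][O-:2].COC(OC)[CH:7]=[CH2:5]>>COC(OC)[C@@H:7]1[C:1](C(C)=O)=[N:6][O:2][CH2:5]1`.

How high would one put the climb from the drawings alone? The forecaster reasoned that the acetyl group on C1 activates the dipole toward such an alkene. It reasoned that the linear dipole has to bend on the way, and it thought that the acetal group beside the new C1-C7 bond would add a penalty. For the reaction energy the forecaster argued that two pi bonds are traded for two sigma bonds in a relaxed ring. It expected the loss of the drawn charge separation and the acetyl group next to the new double bond to add further stability.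

A number means nothing until its convention is fixed: energies are given in electronic energy at ωB97M-V/def2-TZVP//B3LYP-D3(BJ)/def2-SVP in the gas phase, unless something else is named, and a barrier is counted from the separated molecules. With that settled, the calculation gives a barrier of 10.0 kcal/mol in electronic energy above the separated molecules at ωB97M-V/def2-TZVP//B3LYP-D3(BJ)/def2-SVP in the gas phase. On the height of the saddle point, the blind forecast of 13.0 kcal/mol for the barrier in electronic energy above the separated molecules at ωB97M-V/def2-TZVP//B3LYP-D3(BJ)/def2-SVP in the gas phase lies 3.0 kcal/mol over the calculated value. The blind forecast of -46.0 kcal/mol for the reaction energy in electronic energy between the separate, relaxed molecules of the two sides at ωB97M-V/def2-TZVP//B3LYP-D3(BJ)/def2-SVP in the gas phase lies 9.3 kcal/mol over the calculated value.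

Which kind of energy is meant? Adding the vibrational ground level comes next: going from electronic energy to electronic energy with zero-point energy at B3LYP-D3(BJ)/def2-SVP in the gas phase moves the barrier, counted from the separated molecules, by 0.8 kcal/mol, which counts as about the same. For the thermal step, going from electronic energy to enthalpy at B3LYP-D3(BJ)/def2-SVP in the gas phase moves the barrier, counted from the separated molecules, by 0.4 kcal/mol, which counts as about the same. The free energy of activation is the difference in free energy between the saddle point and the chosen starting point, with thermal and entropic terms of both included. In the plain harmonic treatment, going from electronic energy to free energy (harmonic, 1 atm) at B3LYP-D3(BJ)/def2-SVP in the gas phase raises the barrier, counted from the separated molecules, by 13.7 kcal/mol. With the low modes handled after Grimme, the optimised saddle point stands at a barrier of 24.6 kcal/mol in free energy (low modes after Grimme, 1 atm) above the separated molecules at ωB97M-V/def2-TZVP//B3LYP-D3(BJ)/def2-SVP in the gas phase. What does the standard state do? The same treatment then yields a barrier of 22.7 kcal/mol in free energy (low modes after Grimme, 1 M) above the separated molecules at ωB97M-V/def2-TZVP//B3LYP-D3(BJ)/def2-SVP in the gas phase.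

From where is the count taken? A second starting point has to be looked at, and for it the computed climb is a barrier of 16.3 kcal/mol in electronic energy above the complex of the two partners at ωB97M-V/def2-TZVP//B3LYP-D3(BJ)/def2-SVP in the gas phase. How far apart do the two zeros lie at the level of the geometry? There, counted from the complex of the two partners the barrier in electronic energy at B3LYP-D3(BJ)/def2-SVP in the gas phase is 9.1 kcal/mol higher than counted from the separated molecules. The depth of the complex is no sharp number here: in a double-zeta basis close partners borrow each other's basis functions, and that lowers both the complex and the transition state by a few kcal/mol against the separated molecules.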